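How high is the barrier of the step `C[C@H:9]1[CH2:2][C:5](C2CCC2)=[N:1]1>>C/[CH:9]=[N:1]/[C:5](C1CCC1)=[CH2:2]`, and on what does that figure depend?

C2-C9 breaks, and it is the one bond drawn as broken. C2-C5 rises to a double bond, N1-C9 rises to a double bond, and C5-N1 drops to a single bond. The four-membered ring that holds the nitrogen opens to a chain. The methyl group stays on C9 and the cyclobutyl group stays on C5. As drawn, from left to right, this step is a four-electron ring opening of a 1-azetine.

What stands between these two structures in energy? What happens to the figure when the kind of energy changes, and when the count begins at another point? And where does the step end?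

For the answer, the level is ωB97M-V/def2-TZVP//B3LYP-D3(BJ)/def2-SVP in the gas phase and the energies are given in electronic energy, unless something else is named; a barrier is counted from the reactant at its lowest located minimum. Starting from the bare electronic energy, the step has a 35.4 kcal/mol barrier in electronic energy above the reactant at its lowest located minimum at ωB97M-V/def2-TZVP//B3LYP-D3(BJ)/def2-SVP in the gas phase. The next kind brings in the zero-point term, and the calculation arrives at a 33.4 kcal/mol barrier in electronic energy with zero-point energy above the reactant at its lowest located minimum at ωB97M-V/def2-TZVP//B3LYP-D3(BJ)/def2-SVP in the gas phase. Enthalpy comes next, with a 33.6 kcal/mol barrier in enthalpy above the reactant at its lowest located minimum at ωB97M-V/def2-TZVP//B3LYP-D3(BJ)/def2-SVP in the gas phase. Going from electronic energy to enthalpy at B3LYP-D3(BJ)/def2-SVP in the gas phase lowers the barrier, counted from the reactant at its lowest located minimum, by 1.9 kcal/mol.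

The last kind is the one that enters the rate of a step: the difference between saddle point and reactant with heat and disorder both counted. The harmonic treatment assigns this saddle point a 32.8 kcal/mol barrier in free energy (harmonic, 1 atm) above the reactant at its lowest located minimum at ωB97M-V/def2-TZVP//B3LYP-D3(BJ)/def2-SVP in the gas phase. For the other standard state, the harmonic treatment brings a 32.8 kcal/mol barrier in free energy (harmonic, 1 M) above the reactant at its lowest located minimum at ωB97M-V/def2-TZVP//B3LYP-D3(BJ)/def2-SVP in the gas phase. Treating the low modes after Grimme yields a 33.0 kcal/mol barrier in free energy (low modes after Grimme, 1 atm) above the reactant at its lowest located minimum at ωB97M-V/def2-TZVP//B3LYP-D3(BJ)/def2-SVP in the gas phase. The same treatment with the other standard state yields a 33.0 kcal/mol barrier in free energy (low modes after Grimme, 1 M) above the reactant at its lowest located minimum at ωB97M-V/def2-TZVP//B3LYP-D3(BJ)/def2-SVP in the gas phase.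

From where is the barrier counted? Each figure so far starts at the reactant at its lowest located minimum. The minimum at the reactant end of the path is a starting point of its own. Counted from there, the calculation reports a 35.4 kcal/mol barrier in electronic energy above the minimum at the reactant end of the path at ωB97M-V/def2-TZVP//B3LYP-D3(BJ)/def2-SVP in the gas phase.

Where does the step lead? The step has a reaction energy in electronic energy between the minima at the two ends of the path at ωB97M-V/def2-TZVP//B3LYP-D3(BJ)/def2-SVP in the gas phase that comes to -2.4 kcal/mol. The calculation also has a reaction energy in electronic energy between the minima at the two ends of the path at B3LYP-D3(BJ)/def2-SVP in the gas phase that comes to -6.5 kcal/mol.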